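At the sight of the two structures, the forecaster thought of the central ketene carbon and of the ketone oxygen that could reach it. The step in question is drawn as `FC(F)(F)[C:2]([CH:7]=[C:5]=[O:9])=[O:10].C[C:6](CC(F)(F)F)=[O:1]>>C[C@:6]1(CC(F)(F)F)[O:10][C:2](C(F)(F)F)=[CH:7][C:5](=[O:9])[O:1]1`.

The step drawn here, read from left to right, is a [4+2] cycloaddition of an alpha-oxoketene with a carbonyl compound to a 1,3-dioxin-4-one.

Partner A is `[O:9]=[C:5]=[CH:7][C:2](=[O:10])C(F)(F)F`, which bears C2, C5, C7, O9 and O10, and partner B is `C[C:6](=[O:1])CC(F)(F)F`, which bears O1 and C6. In partner A, C5 is the central ketene carbon, doubly bonded to C7 and to O9, while C2 carries a trifluoromethyl group and the carbonyl oxygen O10. In partner B, C6 carries a methyl group, a methylene group bearing a trifluoromethyl group, and the carbonyl oxygen O1. Two bonds form, O10-C6 and C5-O1, and they close a six-membered ring made up of O10, C2, C7, C5, O1 and C6. In the drawn product C2-C7 rises to a double bond, while O10-C2, C7-C5 and C6-O1 each drop to a single bond. O9 remains on C5 as a carbonyl oxygen.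

The forecaster reasoned that the trifluoromethyl group on C2 would pull electron density out of the conjugated system. It reasoned that C5 would become all the more electrophilic as a result. The forecaster expected the lone pair of O1 to attack C5 well ahead of the second bond. It judged O10-C6 to be the weak link, since O10 would be only a modest nucleophile. The forecaster pictured one concerted but uneven event, with C5-O1 well formed at the saddle point and O10-C6 still long. It argued that the electron-poor ketene would lower the barrier, while it thought the electron-poor ketone oxygen would raise it. The forecaster concluded that the transition state would be central overall, since the leading bond would be advanced and the trailing bond would not.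

The optimised saddle point of this step has a single imaginary frequency of 134i cm-1. Between the ketone oxygen and the ketene carbon, the structure has a C5-O1 distance of 1.91 Å at the transition state. The forecast of 1.72 Å for C5-O1 was 0.19 Å too short. The other new link has an O10-C6 distance of 2.25 Å. The forecast of 2.30 Å for O10-C6 was 0.05 Å too long, which counts as a hit. For comparison, the finished ring has an O10-C6 distance of 1.45 Å at the product end of the path and a C5-O1 distance of 1.38 Å.

Charges are IAO charges and bond orders are Wiberg bond orders in the IAO basis, at B3LYP-D3(BJ)/def2-SVP. The two new links stand at a C5-O1 bond order of 0.33 at the transition state and an O10-C6 bond order of 0.13. Within the old framework of partner A the saddle point has a C2-C7 bond order of 1.27, an O10-C2 bond order of 1.62 and a C7-C5 bond order of 1.38. The ketone of partner B keeps a C6-O1 bond order of 1.64. Expressed as progress along the path, C5-O1 has made 32% of its change in bond order, and O10-C6 has made 15% of its change in bond order. The two forming bonds have made 24% of their change in bond order on average. The blind forecast that the transition state would be central does not hold: the transition state is early.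

The frontier orbitals come next. One pair of them consists of the HOMO of partner B at -7.4 eV at B3LYP-D3(BJ)/def2-SVP and the LUMO of partner A at -2.3 eV at B3LYP-D3(BJ)/def2-SVP. The gap from the HOMO of partner B to the LUMO of partner A at B3LYP-D3(BJ)/def2-SVP, 5.1 eV, is smaller than the gap from the HOMO of partner A to the LUMO of partner B at B3LYP-D3(BJ)/def2-SVP, 6.9 eV. Between the partners, partner B has given up 0.16 e of charge at the transition state, and partner A has taken up 0.16 e of charge at the transition state.

The energetic side of the step remains. Unless something else is named, an energy here is an electronic energy at ωB97M-V/def2-TZVP on geometries from B3LYP-D3(BJ)/def2-SVP in the gas phase, and a barrier is counted from the separated molecules. Bending the two molecules into their saddle-point shapes has a price. The electronic distortion energy of partner A at B3LYP-D3(BJ)/def2-SVP in the gas phase, 15.7 kcal/mol, is larger than that of partner B, 3.5 kcal/mol. Against this stands an electronic interaction energy of -23.3 kcal/mol between the two distorted partners at the transition state at B3LYP-D3(BJ)/def2-SVP in the gas phase. Across the whole step the calculation arrives at a -27.2 kcal/mol reaction energy in electronic energy between the separate, relaxed molecules of the two sides at ωB97M-V/def2-TZVP//B3LYP-D3(BJ)/def2-SVP in the gas phase. One question is left, the height of the climb. On the geometries optimised at B3LYP-D3(BJ)/def2-SVP, the saddle point's and those of the minima on both sides, the barrier in electronic energy above the separated molecules in the gas phase comes to 3.0 kcal/mol at M06-2X/6-311+G(d,p), 3.8 kcal/mol at ωB97X-D/6-311+G(d,p) and 2.0 kcal/mol at ωB97M-V/def2-TZVP. The blind forecast of 15.0 kcal/mol for the barrier in electronic energy above the separated molecules at ωB97M-V/def2-TZVP//B3LYP-D3(BJ)/def2-SVP in the gas phase was 13.0 kcal/mol too high.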